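What sits at the reacting atoms? You can read it off the drawing: `C[N+:8](=[CH2:10])[CH-:3]/[C:6](C)=[C:7](/C(F)(F)F)[CH3:9]>>C[N:8]([CH3:10])/[CH:3]=[C:6](/C)[C:7](C(F)(F)F)=[CH2:9]`. The step drawn here, read from left to right, is a [1,6] shift of hydrogen from a methyl group, cis to the dipole on the far carbon of the vinyl group, to the methylene end of a vinyl azomethine ylide, giving an N-methyl-1-aminodiene.

Take the left side. This open-chain ylide has a formal positive charge on N8, which carries a methyl group, a double bond to the methylene carbon C10 and a single bond to C3. C3 holds one hydrogen and the formal negative charge. Its neighbour C6 bears a methyl group and is double-bonded to C7. C7 bears the trifluoromethyl group and the methyl carbon C9, and C9 holds the migrating atom H9.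

And the right side? You now have a neutral molecule with no formal charges: a diene running C3, C6, C7, C9, with the amino nitrogen N8 on its end carbon C3 and the methylene group C9 at the far end. N8 now carries two methyl groups, one of them C10.

Which bonds change? H9 passes from C9 to C10: H9-C10 forms and H9-C9 breaks. N8-C10 drops to a single bond. C6-C3 rises to a double bond, C7-C6 drops to a single bond, and C9-C7 rises to a double bond.

Each reaction energy is taken between the reactant and the product, each at its lowest located minimum; the energies are electronic, in the gas phase; the two levels differ in how the energy is computed, not in the structures: the geometries are those of B3LYP-D3(BJ)/def2-SVP. For this step the calculation gives a reaction energy of -22.4 kcal/mol at M06-2X/def2-TZVP and of -23.8 kcal/mol at ωB97M-V/def2-TZVP: the reaction energy shifts by -1.4 kcal/mol. In this class, with 127 steps counted, the shift has its median at -1.7 kcal/mol; -2.6 kcal/mol to -1.0 kcal/mol holds eight of ten; among those counted, this step lies inside that span. On a further step of the class, the estimate of the reaction energy at ωB97M-V/def2-TZVP is the value at M06-2X/def2-TZVP less 1.7 kcal/mol, usually to within 0.9 kcal/mol, as far as that span reaches from the median; such a margin covers the move from one level to the other and says nothing of the error left at the second; in this class the margin exceeds half of the median shift (0.9 kcal/mol against 1.7 kcal/mol): eight of ten counted steps shift the same way, by anything from -2.6 kcal/mol to -1.0 kcal/mol, so the rule gives the direction rather than the size. This step by the rule: -22.4 kcal/mol less 1.7 kcal/mol comes to -24.1 kcal/mol; the value computed at ωB97M-V/def2-TZVP is -23.8 kcal/mol; the two values lie 0.3 kcal/mol apart, inside the margin; the rule aside, 1.4 kcal/mol separates the value at M06-2X/def2-TZVP from the value at ωB97M-V/def2-TZVP.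

How often such an estimate holds was counted on some computed cases of the class; for further cases it may hold less often.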